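Which groups sit on the reacting atoms? They stand in the drawing of the reaction, `COc1ccc(-c2ccc(-[c:8]3[n:1][s:4][c:7](=O)[o:5]3)s2)cc1>>COc1ccc(-c2ccc([C:8]#[N+:1][S-:4])s2)cc1.O=[C:7]=[O:5]`. The step drawn here, read from left to right, is a loss of carbon dioxide from a 1,3,4-oxathiazol-2-one to a nitrile sulfide.

What does the five-membered ring carry? Its atoms are, in order, C8, N1, S4, C7 and O5, and O5 is bonded back to C8. C8 carries a thiophene ring, attached through one of the two carbons next to the thiophene sulfur. The other carbon next to that sulfur carries a phenyl ring, which has a methoxy group in the para position. C7 carries a carbonyl oxygen outside the ring. N1 and S4 carry no substituent: each is bonded to its two ring neighbours alone.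

Which bonds break? Two do, C8-O5 and S4-C7, and both lie in the five-membered ring. The nitrogen-sulfur bond and the carbonyl group remain. Cutting the ring at these two places leaves two fragments: one holds C8, N1 and S4 with the thiophene and its phenyl ring, the other holds C7, O5 and the carbonyl oxygen.

What is new in the products? In the nitrile sulfide, C8-N1 is drawn as a triple bond, C8 bears the thiophene ring, N1 bears a formal positive charge, and S4 stands at the end of the chain with a formal negative charge. In carbon dioxide, C7-O5 rises to a double bond, and C7 bears two double-bonded oxygens. The thiophene, the phenyl ring and the methoxy group are drawn alike on both sides.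

Gas phase, electronic energies, barriers from the reactant at its lowest located minimum; the geometries come from B3LYP-D3(BJ)/def2-SVP. +7.9 kcal/mol: by so much this step's barrier moves from B3LYP-D3(BJ)/def2-SVP, 33.4 kcal/mol, to ωB97M-V/def2-TZVP, 41.3 kcal/mol. Its class, 97 steps computed alike, has a median of +7.5 kcal/mol for that change, with eight of ten from +6.5 kcal/mol to +8.0 kcal/mol: this step lies inside that span. In eight of ten or more of these steps the class's median, added to the barrier at B3LYP-D3(BJ)/def2-SVP, gave the barrier at ωB97M-V/def2-TZVP to within 1.0 kcal/mol: on a next step of the class computed alike allow for that much. For this step too the sum came within the allowance: 40.9 kcal/mol, 0.4 kcal/mol from its barrier at ωB97M-V/def2-TZVP.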